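The forecaster could see the structures of the two molecules and the bonds that change, and it could see no energy, no length and no bond order of the calculation. Partner A is `C[CH:9]=[C:6]=O`, which bears C6 and C9, and partner B is `[O:5]=[CH:2]CC(F)F`, which bears C2 and O5. C9 carries a methyl group, and C2 carries a methylene group that leads on to a difluoromethyl group. In the drawn product, C9-C2 and C6-O5 are new bonds. The drawn product holds a four-membered ring with one oxygen atom in it.

From these structures the forecaster reasoned that C6 would be electrophilic and C9 nucleophilic in partner A. It reasoned that partner B would be polarised the opposite way, with O5 as the nucleophilic end and C2 as the electrophilic end. The forecaster concluded that O5 should begin to bond to C6 early and that C9 should close onto C2 later. The carbon-oxygen bond should therefore stand substantially formed at the transition state, and the carbon-carbon bond should stay long, since that bond would form mainly past the saddle point. The forecaster judged the barrier demanding. It reasoned that the four-membered ring would be costly to close, that the geometry would force an orthogonal approach of the two pi systems, and that the separation of charge would lack stabilisation. The forecaster concluded that the unequal progress of the two bonds would average out to a central transition state.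

The optimised structures come next. The path runs in one stage, and its saddle point has C6-O5 measuring 1.80 Å at the transition state. The forecast of 1.80 Å for C6-O5 was exactly right, which counts as a hit. The other forming bond stands at C9-C2 measuring 2.31 Å. The forecast of 2.30 Å for C9-C2 was 0.01 Å too short, which counts as a hit. The minimum at the end of the path has C6-O5 measuring 1.38 Å at the product end of the path and C9-C2 measuring 1.55 Å.

Electronic structure is the next question, and here bond orders are Wiberg bond orders in the IAO basis and charges are IAO charges, at B3LYP-D3(BJ)/def2-SVP. The bond order of C6-O5 at the transition state, 0.43, is larger than that of C9-C2, 0.33. Within the partners, the saddle point has a C9-C6 bond order of 1.37 at the transition state and a C2-O5 bond order of 1.42. C6-O5 has covered 41% of the way to its product bond order, and C9-C2 has covered 33% of the way to its product bond order. The two forming bonds have made 37% of their change in bond order on average. The blind forecast that the transition state would be central does not hold: this is an early transition state.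

The energies come last, and for them the level is ωB97M-V/def2-TZVP//B3LYP-D3(BJ)/def2-SVP in the gas phase and the energies are given in free energy (low modes after Grimme, 1 M), unless something else is named; a barrier is counted from the complex of the two partners. The two ends of the path are separated by a reaction energy in free energy (low modes after Grimme, 1 M) between the minima at the two ends of the path at ωB97M-V/def2-TZVP//B3LYP-D3(BJ)/def2-SVP in the gas phase that comes to -24.3 kcal/mol. Reaching the saddle-point shape costs each partner energy: the electronic distortion energy of partner B at B3LYP-D3(BJ)/def2-SVP in the gas phase, 6.5 kcal/mol, is smaller than that of partner A, 19.3 kcal/mol. The 19.3 kcal/mol of electronic energy to distort partner A, the 6.5 kcal/mol of electronic energy to distort partner B and the electronic interaction energy of -8.6 kcal/mol between them add up to the barrier of 17.2 kcal/mol in electronic energy above the separated molecules at B3LYP-D3(BJ)/def2-SVP in the gas phase. The same saddle point carries a barrier in free energy (low modes after Grimme, 1 M) above the complex of the two partners at ωB97M-V/def2-TZVP//B3LYP-D3(BJ)/def2-SVP in the gas phase that comes to 29.0 kcal/mol. The blind forecast of 36.0 kcal/mol for the barrier in free energy (low modes after Grimme, 1 M) above the complex of the two partners at ωB97M-V/def2-TZVP//B3LYP-D3(BJ)/def2-SVP in the gas phase was 7.0 kcal/mol too high.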